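What can be read off the drawing before any number is asked for? The reactant is `CCO[C@H:5]([CH:6]=[CH2:4])[O:7][C:1](C)=[CH2:8]`. C5 bears an ethoxy group, a hydrogen, the vinyl group made of C6 and C4, and the oxygen O7. O7 is bonded on its other side to C1. C1 bears a methyl group and is doubly bonded to the methylene carbon C8. The product is `CCO/[CH:5]=[CH:6]\[CH2:4][CH2:8][C:1](C)=[O:7]`, an open chain with a ketone group at one end and an enol ether at the other.

Which bonds have to change to get from one drawing to the other? C8-C4 forms. O7-C5 breaks. C1-O7 rises to a double bond, and so does C5-C6. C8-C1 drops to a single bond, as does C6-C4. The reacting atoms form a ring of six atoms at the transition state, and its shape is a boat.

What would somebody say who had only these drawings? The forecaster reasoned that the ethoxy group on C5 could feed a lone pair into positive character developing at C5 as its bond to O7 lengthens. It reasoned that this should make the breaking cheap, so that the carbon-oxygen bond would change ahead of the new carbon-carbon bond. Both changes were still expected within a single passage, with no intermediate. The forecaster thought the methyl group on C1 would help the developing carbonyl group only a little. The two substituents should bring the barrier down, in the forecaster's view, and the boat shape should put some of it back. For the saddle point the forecaster expected a place in the middle of the path.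

Before any of this is tested, two conventions have to be known. On energies: what follows is electronic energy at B3LYP-D3(BJ)/def2-SVP in the gas phase wherever nothing else is named, with each barrier counted from the minimum at the reactant end of the path. On the bonds, the bond orders are of Wiberg's kind, in the IAO basis.

Where do the atoms stand at the reactant end of the stretch? There the thing to look at is the gap between the two carbon ends set beside the carbon-oxygen bond: at 3% of the stretch of the path in which the bonds change the electronic energy at B3LYP-D3(BJ)/def2-SVP in the gas phase is 11.5 kcal/mol above the minimum at the reactant end of the path, with C8-C4 at 2.85 Å (bond order 0.03), O7-C5 at 1.53 Å (0.81).

How high does the path go? At the level of the geometry the saddle point stands for a barrier in electronic energy above the minimum at the reactant end of the path at B3LYP-D3(BJ)/def2-SVP in the gas phase that comes to 23.7 kcal/mol. A single-point energy on the same geometry yields a barrier in electronic energy above the minimum at the reactant end of the path at ωB97M-V/def2-TZVP//B3LYP-D3(BJ)/def2-SVP in the gas phase that comes to 30.1 kcal/mol. As to the height, the blind forecast of 29.0 kcal/mol for the barrier in electronic energy above the minimum at the reactant end of the path at B3LYP-D3(BJ)/def2-SVP in the gas phase lies 5.3 kcal/mol over the calculated value.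

Where on the stretch does that summit lie? The transition state lies at 42% of the stretch of the path in which the bonds change. The blind forecast that the transition state would be central holds: judged by how far the bond changes have come, the transition state is central.

Do the two sigma bonds move as one? The marks to compare are these: O7-C5 reaches half of its change at 30% of the stretch of the path in which the bonds change, and C8-C4 reaches half of its change at 61% of that stretch. On the sequence: the blind forecast that O7-C5 would change before C8-C4 along the path holds: along the path O7-C5 changes before C8-C4.

Is there any resting place on the way? For the shape of the path, the forecast that the path would run in one stage holds: the path has a single stage.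

What remains to be checked is the product end, where the same two distances are the ones to look at: at 97% of the stretch of the path in which the bonds change the electronic energy at B3LYP-D3(BJ)/def2-SVP in the gas phase is 4.5 kcal/mol below the minimum at the reactant end of the path, with C8-C4 at 1.68 Å (bond order 0.90), O7-C5 at 2.49 Å (0.02).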